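`N=[C:7]=[NH:8].CC(C)[CH:1]([OH:5])[CH3:6]`

What happens to the atoms in this step, and how large a correction does its barrier carry?

Read the groups straight off the drawing: C7 stands between two nitrogens, and C1 bears a hydroxyl oxygen, O5, a methyl carbon, C6, and an isopropyl group, in `N=[C:7]=[NH:8].CC(C)[CH:1]([OH:5])[CH3:6]>>[H]/N=[C:7](\[NH2:8])[CH3:6].CC(C)[CH:1]=[O:5]`. A carbon-carbon bond forms, a hydrogen-nitrogen bond forms, a carbon-carbon bond breaks, a hydrogen-oxygen bond breaks, a carbon-oxygen single bond becomes a double bond and a carbon-nitrogen double bond becomes a single bond: this step and the other members of its class, steps that start from two molecules, taken from a public data set and computed anew, share this pattern of bonds. Membership goes by the changing bonds and by which of them share an atom, not by what else the molecules bear; the largest member has 10 non-hydrogen atoms.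

The molecule with C7 is the parent carbodiimide: both nitrogens are doubly bonded to that carbon, and each bears one hydrogen. N8 is the nitrogen that reacts, and the other carries no label. The molecule with C1 is a secondary alcohol, whose hydroxyl hydrogen is H5, and C1 bears one hydrogen of its own.

Now the changes, which all belong to the same step. C1-C6 breaks, and C6, a carbon with three hydrogens, gains a partner in C7: C6-C7 forms. O5-H5 breaks and N8-H5 forms, which places the hydroxyl hydrogen on the nitrogen. C1-O5 rises to a double bond, and C7-N8 drops to a single bond. At the saddle point the reacting atoms form a ring of six atoms: C1, C6, C7, N8, H5 and O5.

In the products, C7 now bears a methyl group and N8 is an amino nitrogen with two hydrogens, which makes an amidine. C1 is now the carbonyl carbon of an aldehyde.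

In this class two molecules meet at the saddle point; level, geometries and harmonic frequencies: B3LYP-D3(BJ)/def2-SVP; ideal gases, 298.15 K, 1 atm each; barriers count from the separated molecules. Three terms lead from the electronic barrier to the free energy of activation: zero-point energy, thermal enthalpy, and minus the temperature times the entropy, each as a change. This step's barrier goes from 66.6 kcal/mol in electronic energy to 77.9 kcal/mol in free energy: by +11.3 kcal/mol. Taken alone the entropy term amounts to +12.9 kcal/mol; joining two freely moving molecules into one unit at the saddle point trades translation and rotation for vibration. +11.1 kcal/mol is the median correction over 129 of the class's steps, and +9.9 kcal/mol to +12.4 kcal/mol holds four in five of them; the step told here lies inside that range. On a further step of the class add 11.1 kcal/mol to the electronic barrier and keep a margin of 1.3 kcal/mol: that held in at least four of five counted steps. The rule's answer for this step is 77.7 kcal/mol, the calculated barrier 77.9 kcal/mol; they part by 0.2 kcal/mol: inside the margin.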